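In the reactant `CO[B:6](OC)[C@H:8]1[CH:5]=[CH:4][CH:2]=[C:1]1c1cccnc1` the dimethoxyboryl group stands on the saturated ring carbon C8, which also bears one hydrogen, and the neighbouring ring carbon C1 carries the pyridyl ring. Its double bonds are drawn at C1-C2 and C4-C5. The step as drawn is `CO[B:6](OC)[C@H:8]1[CH:5]=[CH:4][CH:2]=[C:1]1c1cccnc1>>CO[B:6](OC)[C@@:1]1(c2cccnc2)[CH:8]=[CH:5][CH:4]=[CH:2]1`. As drawn, from left to right, this step is a [1,5]-sigmatropic shift of a boryl group around a cyclopentadiene ring. B6-C1 forms and B6-C8 breaks. C8-C5 rises to a double bond, C2-C4 rises to a double bond, C1-C2 drops to a single bond and C4-C5 drops to a single bond. C1 ends up tetrahedral, bearing both the boryl group and the pyridyl ring.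

The forecaster pictured the boron bonded partially to both C8 and C1 at the transition state through its empty orbital. It reasoned that the oxygen lone pairs of the methoxy groups would donate into that orbital. That donation should make the barrier noticeably higher than for a boron with only hydrogen or alkyl groups. The forecaster expected the product to lie above the reactant. Conjugation of the pyridyl ring with the diene would be lost at the tetrahedral C1. Two large groups forced onto one carbon should cost energy as well.

How high the barrier stands depends on what is counted. For what follows, barriers are counted from the reactant at its lowest located minimum; unless something else is named they are given in electronic energy, in the gas phase, at ωB97M-V/def2-TZVP//B3LYP-D3(BJ)/def2-SVP. The calculation arrives at a barrier in electronic energy above the reactant at its lowest located minimum at ωB97M-V/def2-TZVP//B3LYP-D3(BJ)/def2-SVP in the gas phase that comes to 18.4 kcal/mol. The blind forecast of 20.0 kcal/mol for the barrier in electronic energy above the reactant at its lowest located minimum at ωB97M-V/def2-TZVP//B3LYP-D3(BJ)/def2-SVP in the gas phase was 1.6 kcal/mol too high, which counts as a hit.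

The other kinds of energy come next, one at a time. Zero-point energy brings a barrier in electronic energy with zero-point energy above the reactant at its lowest located minimum at ωB97M-V/def2-TZVP//B3LYP-D3(BJ)/def2-SVP in the gas phase that comes to 17.4 kcal/mol. In enthalpy the step has a barrier in enthalpy above the reactant at its lowest located minimum at ωB97M-V/def2-TZVP//B3LYP-D3(BJ)/def2-SVP in the gas phase that comes to 17.1 kcal/mol. The free energy of activation is the difference in Gibbs free energy between the transition state and the reactant. The molar standard state brings a barrier in free energy (harmonic, 1 M) above the reactant at its lowest located minimum at ωB97M-V/def2-TZVP//B3LYP-D3(BJ)/def2-SVP in the gas phase that comes to 18.4 kcal/mol. Treating the low modes after Grimme leads to a barrier in free energy (low modes after Grimme, 1 M) above the reactant at its lowest located minimum at ωB97M-V/def2-TZVP//B3LYP-D3(BJ)/def2-SVP in the gas phase that comes to 18.0 kcal/mol.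

Next the geometries stay fixed and the method changes. The barrier in electronic energy above the reactant at its lowest located minimum in the gas phase, always with the saddle point and the minima on both sides as optimised at B3LYP-D3(BJ)/def2-SVP, comes to 19.6 kcal/mol at B3LYP-D3(BJ)/def2-SVP, 20.6 kcal/mol at B3LYP/6-31G(d), 20.5 kcal/mol at B3LYP-D3(BJ)/6-31G(d), 19.7 kcal/mol at ωB97X-D/6-311+G(d,p) and 18.4 kcal/mol at ωB97M-V/def2-TZVP.

A continuum solvent comes last in this comparison. Going from the gas phase to the SMD (solvation model based on density) continuum model of acetonitrile at B3LYP-D3(BJ)/def2-SVP, in electronic energy, moves the barrier, counted from the reactant at its lowest located minimum, by 0.3 kcal/mol, which counts as about the same.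

There remains the place where the step leads. The path closes with a reaction energy of 9.2 kcal/mol in electronic energy between the minima at the two ends of the path at ωB97M-V/def2-TZVP//B3LYP-D3(BJ)/def2-SVP in the gas phase. It further carries a reaction energy of 8.5 kcal/mol in electronic energy between the separate, relaxed molecules of the two sides at ωB97M-V/def2-TZVP//B3LYP-D3(BJ)/def2-SVP in the gas phase. The blind forecast of 5.0 kcal/mol for the reaction energy in electronic energy between the separate, relaxed molecules of the two sides at ωB97M-V/def2-TZVP//B3LYP-D3(BJ)/def2-SVP in the gas phase was 3.5 kcal/mol too low.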